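The forecaster could see the drawn structures, the bonds that change, the level and the medium, and it could see no number of the calculation. The step as drawn is `Br[C:9]([CH:6]=[CH2:1])=[CH2:3].c1cc(C[CH:7]=[O:4])ccn1>>Br[C:9]1=[CH:6][CH2:1][O:4][C@H:7](Cc2ccncc2)[CH2:3]1`. As drawn, from left to right, this step is a hetero-Diels-Alder reaction of a diene with a heterodienophile. Partner A is `[CH2:1]=[CH:6][C:9](=[CH2:3])Br`, which bears C1, C3, C6 and C9, and partner B is `[O:4]=[CH:7]Cc1ccncc1`, which bears O4 and C7.

In partner A the bromine stands on C9, which is joined by a double bond to C3 and by a single bond to C6, and C6 is joined by a double bond to C1. C1 and C3 are the two open ends of that chain. In partner B, C7 carries a hydrogen, a double bond to O4 and a methylene group, and that methylene links it to a pyridine ring at the carbon opposite the ring nitrogen. The product is a six-membered ring of C1, O4, C7, C3, C9 and C6, with one oxygen in it. Two bonds form, C3-C7 and C1-O4. On the drawing, C9-C6 rises to a double bond. C3-C9 drops to a single bond, C6-C1 drops to a single bond and C7-O4 drops to a single bond. The bromine stays on C9, and C7 becomes a stereocentre bearing the pyridylmethyl side chain.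

From these structures alone the forecaster reasoned toward a barrier. It judged that the carbonyl pi bond would be strong and polarized, and that no acid would be present to lower its acceptor level. The forecaster reasoned that the bromine on C9 should withdraw electron density from the diene and dampen its donor character. The forecaster concluded that a plain aldehyde and a plain diene should react sluggishly, and it expected the bromine to push the barrier up. On the lengths, the forecaster reasoned that polarization should make the carbon end of the carbonyl the stronger acceptor. It expected C3-C7 to be the shorter of the two forming bonds at the transition state. The forecaster pictured the oxygen pushed outward by repulsion with the diene pi system and by the developing charge, so C1-O4 should stand clearly longer. The forecaster assumed a reaction of moderate exothermicity, and it expected the transition state to lie roughly midway along the path.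

The calculation follows the step from the separated partners to the product, and the path has a single stage. Its transition state is the endo one, and the reacting atoms form a ring of six atoms there. For the energies that now follow, unless something else is named, barriers are counted from the separated molecules and given in electronic energy, in the gas phase, at ωB97M-V/def2-TZVP//B3LYP-D3(BJ)/def2-SVP. The climb can be split into what the two partners pay to deform and what they recover from each other once deformed. The 25.8 kcal/mol of electronic energy to distort partner A, the 14.0 kcal/mol of electronic energy to distort partner B and the electronic interaction energy of -22.9 kcal/mol between them add up to the barrier of 16.9 kcal/mol in electronic energy above the separated molecules at B3LYP-D3(BJ)/def2-SVP in the gas phase. The electronic distortion energy of partner B at B3LYP-D3(BJ)/def2-SVP in the gas phase, 14.0 kcal/mol, is smaller than that of partner A, 25.8 kcal/mol. The climb comes out as a 23.1 kcal/mol barrier in electronic energy above the separated molecules at ωB97M-V/def2-TZVP//B3LYP-D3(BJ)/def2-SVP in the gas phase. The blind forecast of 28.0 kcal/mol for the barrier in electronic energy above the separated molecules at ωB97M-V/def2-TZVP//B3LYP-D3(BJ)/def2-SVP in the gas phase proved 4.9 kcal/mol too high. The ring closure as a whole carries a -30.4 kcal/mol reaction energy in electronic energy between the separate, relaxed molecules of the two sides at ωB97M-V/def2-TZVP//B3LYP-D3(BJ)/def2-SVP in the gas phase.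

Next come the two new bonds. For the carbon-carbon bond the optimised structures give a C3-C7 distance of 1.54 Å at the product end of the path, set against a C3-C7 distance of 2.08 Å at the transition state. The forecast of 2.05 Å for C3-C7 proved 0.03 Å too short, which counts as a hit. The carbon-oxygen bond has a C1-O4 distance of 1.41 Å at the product end of the path, set against a C1-O4 distance of 2.01 Å at the transition state. The forecast of 2.30 Å for C1-O4 proved 0.29 Å too long. The guess that C3-C7 would be the shorter forming bond at the transition state did not hold: C1-O4 is the shorter.

The charges are IAO charges and the bond orders are of Wiberg's kind, in the IAO basis, at B3LYP-D3(BJ)/def2-SVP. Between the partners, partner A has given up 0.19 e of charge at the transition state, and partner B has taken up 0.19 e of charge at the transition state. At the diene end of the new carbon-oxygen bond stand -0.26 e on C1 at the reactant end of the path and -0.12 e on C1 at the transition state. The other end of the diene has -0.30 e on C3 at the reactant end of the path and -0.31 e on C3 at the transition state. The carbonyl carbon has 0.28 e on C7 at the reactant end of the path and 0.18 e on C7 at the transition state. The carbonyl oxygen has -0.38 e on O4 at the reactant end of the path and -0.44 e on O4 at the transition state.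

The bonds themselves come next. The bond order of C3-C7 at the transition state, 0.45, is larger than that of C1-O4, 0.36. Within partner A the chain of carbons shows a bond order of 1.39 for C9-C6 at the transition state, a bond order of 1.41 for C3-C9 and a bond order of 1.47 for C6-C1. The carbonyl bond of partner B stands at a bond order of 1.45 for C7-O4. How far have the new bonds come? C3-C7 has made 46% of its change in bond order, and C1-O4 has made 36% of its change in bond order. The two forming bonds have made 41% of their change in bond order on average, alongside a synchronicity of 0.88 at the transition state. The blind forecast that the transition state would be central holds: the transition state is central.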